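What could the forecaster see, and what could it not? It saw two drawn structures, the bonds that change, the level and the medium; it saw no number of the calculation. Partner A is `[CH:3]#[N+:9][S-:5]`, which bears C3, S5 and N9, and partner B is `[CH:6]#[C:2]OC`, which bears C2 and C6. The drawn product, `CO[c:2]1[cH:3][n:9][s:5][cH:6]1`, has a five-membered ring. To reach it, C3 must bond to C2 and S5 must bond to C6, and the methoxy group stands on C2.

What can be reasoned from so little? The forecaster reasoned that C3 should be the electrophilic end of partner A and that the sulfur should be the nucleophilic end. It expected C6 to be the electron-rich carbon of partner B and C2 to be the carbon that tolerates positive charge. The forecaster concluded that the match of charges should be only partial on this path. It reasoned that both partners should be reactive enough to offset that cost. It guessed a figure for the barrier above the complex from that balance. The forecaster reasoned that a strongly stabilized product ring and a quite exothermic reaction should make the transition state early, with both new bonds still long. It reasoned that C3-C2 should be the shorter of the two because carbon is small, and that the large and diffuse sulfur should leave S5-C6 the longer.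

What lengths do the new bonds have in the end? The optimised path has C3-C2 measuring 1.44 Å at the product end of the path and S5-C6 measuring 1.73 Å. And at the saddle point? The calculation has C3-C2 measuring 2.18 Å at the transition state; the forecast of 2.25 Å for C3-C2 is 0.07 Å longer than the calculated value and counts as a hit. Across the other new bond, the computed structure has S5-C6 measuring 3.01 Å. The forecast of 2.55 Å for S5-C6 is 0.46 Å shorter than the calculated value.

Lengths are one measure, and a sceptic wants a second. How far have the bonds come at the transition state? Here by bond order is meant the Wiberg bond order in the IAO basis, by charge the IAO charge, at B3LYP-D3(BJ)/def2-SVP. The new bonds appear as C3-C2 with a bond order of 0.25 at the transition state and S5-C6 with a bond order of 0.20. Among the old bonds one finds C3-N9 with a bond order of 2.26 and C2-C6 with a bond order of 2.51. C3-C2 stands at 21% of its change in bond order, and S5-C6 stands at 17% of its change in bond order. On average the two forming bonds stand at 19% of their change in bond order. C3-C2 and S5-C6 are about equally far along at the transition state, with a synchronicity of 0.91 at the transition state. Where, then, does the transition state stand on the path? The blind forecast that the transition state would be early holds: the transition state is early. How many stages does the path have? Along the path the bonds change in one stage.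

Energy comes next: the level is ωB97M-V/def2-TZVP//B3LYP-D3(BJ)/def2-SVP in the gas phase and the energies are given in electronic energy, unless something else is named; a barrier is counted from the complex of the two partners. Which orbitals face each other across the smallest gap? Partner A has the HOMO of partner A at -6.3 eV at B3LYP-D3(BJ)/def2-SVP and the LUMO of partner A at -0.7 eV at B3LYP-D3(BJ)/def2-SVP. Partner B has the HOMO of partner B at -6.6 eV at B3LYP-D3(BJ)/def2-SVP and the LUMO of partner B at 1.3 eV at B3LYP-D3(BJ)/def2-SVP. The gap from the HOMO of partner B to the LUMO of partner A at B3LYP-D3(BJ)/def2-SVP, 6.0 eV, is smaller than the gap from the HOMO of partner A to the LUMO of partner B at B3LYP-D3(BJ)/def2-SVP, 7.6 eV.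

What does it cost to bend each partner into shape? The electronic distortion energy of partner A at B3LYP-D3(BJ)/def2-SVP in the gas phase, 10.8 kcal/mol, is larger than that of partner B, 6.6 kcal/mol. Against that stands an electronic interaction energy of -10.9 kcal/mol between the two distorted partners at the transition state at B3LYP-D3(BJ)/def2-SVP in the gas phase. The 10.8 kcal/mol of electronic energy to distort partner A, the 6.6 kcal/mol of electronic energy to distort partner B and the electronic interaction energy of -10.9 kcal/mol between them add up to the barrier of 6.5 kcal/mol in electronic energy above the separated molecules at B3LYP-D3(BJ)/def2-SVP in the gas phase.

How far apart in energy are the two ends of the path? The calculation places between them a -91.9 kcal/mol reaction energy in electronic energy between the minima at the two ends of the path at ωB97M-V/def2-TZVP//B3LYP-D3(BJ)/def2-SVP in the gas phase. And how high is the saddle point above the complex? The computed answer is a barrier of 14.8 kcal/mol in electronic energy above the complex of the two partners at ωB97M-V/def2-TZVP//B3LYP-D3(BJ)/def2-SVP in the gas phase. On that height, the blind forecast of 13.0 kcal/mol for the barrier in electronic energy above the complex of the two partners at ωB97M-V/def2-TZVP//B3LYP-D3(BJ)/def2-SVP in the gas phase lies 1.8 kcal/mol under the calculated value and counts as a hit.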